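Look at the structures before anything else: `Cc1cc2c(c(OC[CH:6]=[CH2:7])[c:2]1)[C@]13C[C@H]1CC[C@@]1(C)C(=O)O[C@H]([C@H]2O)[C@@H]31>>Cc1cc2c(c3[c:2]1[CH2:7][CH:6]CO3)[C@]13C[C@H]1CC[C@@]1(C)C(=O)O[C@H]([C@H]2O)[C@@H]31`. C2 is the aryl carbon with the open valence. One ring neighbour of C2 carries the methyl group. The other carries the ether oxygen, and that oxygen holds the allyl group through its methylene carbon. C6 is the inner alkene carbon of this group, and C7 is its terminal methylene. The next ring carbon beyond the oxygen-bearing one is bonded to a quaternary carbon of the fused ring system.

What has to change? Compare the two sides: one new bond, C7-C2, forms, and nothing is drawn as breaking. C7-C6 falls to a single bond, and in the product the open valence stands on C6. The drawing shows a closure of a six-membered ring by an aryl radical at an allyl group.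

That leaves you two questions about the transition state. How close have C7 and C2 come there? And how much has C7-C6 stretched? At the transition state you find C7-C2 measuring 2.33 Å at the saddle point, beside a C7-C6 length of 1.34 Å in the transition state. Set next to that picture stand a C7-C6 distance of 1.32 Å at the path's reactant end and a C7-C6 distance of 1.48 Å at the product end. The new bond itself comes to a C7-C2 distance of 1.51 Å at the product end.

How large is the barrier? For the energies, take the setting: gas-phase electronic energy, with barriers counted from the starting minimum. OrbMol v2 (a neural network potential) gave both energies and geometries. The calculation shows a barrier of 7.9 kcal/mol. And where does the step finish? It closes with a reaction energy of -38.3 kcal/mol from the first minimum to the last. The path was followed from one initial conformer. The potential mimics ωB97M-V/def2-TZVPD.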